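`c1csc([C:5]#[N+:9][O-:2])c1.O=C/[CH:6]=[CH:8]/C(F)(F)F`

Five atoms make up the ring where the bonds change: C5, N9 and O2 from the one molecule, C6 and C8 from the other. Here is the step: `c1csc([C:5]#[N+:9][O-:2])c1.O=C/[CH:6]=[CH:8]/C(F)(F)F>>O=C[C@@H:6]1[O:2][N:9]=[C:5](c2cccs2)[C@H:8]1C(F)(F)F`.

The step drawn here, read from left to right, is a 1,3-dipolar cycloaddition of a nitrile oxide to an alkene.

I read the drawing. Two bonds form, C5-C8 and O2-C6. C8-C6 drops to a single bond. C5-N9 is drawn triple on the left and double on the right. The thiophene ring stays on C5, the formyl group on C6 and the trifluoromethyl group on C8.

That settles the structures. Now I list what is open. How high is the saddle point above the two separate molecules? What happens to that number when I change the kind of energy? What happens when I keep the geometries and change the method? And where does the step end?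

I fix my convention now: the level is ωB97M-V/def2-TZVP//B3LYP-D3(BJ)/def2-SVP in the gas phase, the energies are given in electronic energy and a barrier is counted from the separated molecules, unless something else is named. My starting number is a barrier of 9.0 kcal/mol at ωB97M-V/def2-TZVP//B3LYP-D3(BJ)/def2-SVP in the gas phase, in electronic energy, above the separated molecules.

I go through the kinds of energy in turn. With zero-point energy included, I write down a barrier of 9.7 kcal/mol at ωB97M-V/def2-TZVP//B3LYP-D3(BJ)/def2-SVP in the gas phase, in electronic energy with zero-point energy, above the separated molecules. Enthalpy comes next, and here I write down a barrier of 9.2 kcal/mol at ωB97M-V/def2-TZVP//B3LYP-D3(BJ)/def2-SVP in the gas phase, in enthalpy, above the separated molecules. Free energy is the next kind, and I reach a barrier of 22.6 kcal/mol at ωB97M-V/def2-TZVP//B3LYP-D3(BJ)/def2-SVP in the gas phase, in free energy (harmonic, 1 atm), above the separated molecules. On the geometry's own level, going from electronic energy to free energy (harmonic, 1 atm) at B3LYP-D3(BJ)/def2-SVP in the gas phase raises the barrier, counted from the separated molecules, by 13.6 kcal/mol. Then I turn to the treatment of the low modes, which brings me to a barrier of 23.9 kcal/mol at ωB97M-V/def2-TZVP//B3LYP-D3(BJ)/def2-SVP in the gas phase, in free energy (low modes after Grimme, 1 atm), above the separated molecules.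

The standard state of a free energy names the reference for each species: a fixed pressure of gas, or a fixed concentration of dissolved molecules. I take that second reference now. With harmonic modes I note a barrier of 20.7 kcal/mol at ωB97M-V/def2-TZVP//B3LYP-D3(BJ)/def2-SVP in the gas phase, in free energy (harmonic, 1 M), above the separated molecules. With the Grimme treatment I note a barrier of 22.0 kcal/mol at ωB97M-V/def2-TZVP//B3LYP-D3(BJ)/def2-SVP in the gas phase, in free energy (low modes after Grimme, 1 M), above the separated molecules.

Now I hold the geometries still and swap the method.

On the geometries optimised at B3LYP-D3(BJ)/def2-SVP, the saddle point's and those of the minima on both sides, the barrier in electronic energy above the separated molecules in the gas phase comes to 4.2 kcal/mol at B3LYP-D3(BJ)/def2-SVP, 11.4 kcal/mol at B3LYP/6-31G(d), 10.1 kcal/mol at ωB97X-D/6-311+G(d,p), 7.9 kcal/mol at ωB97X-D/def2-SVP and 9.0 kcal/mol at ωB97M-V/def2-TZVP.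

I measure each against the geometry's own level. First, from B3LYP-D3(BJ)/def2-SVP to ωB97X-D/def2-SVP//B3LYP-D3(BJ)/def2-SVP the barrier, counted from the separated molecules, rises by 3.7 kcal/mol; both barriers are in electronic energy in the gas phase. Next, from B3LYP-D3(BJ)/def2-SVP to ωB97X-D/6-311+G(d,p)//B3LYP-D3(BJ)/def2-SVP the barrier, counted from the separated molecules, rises by 5.9 kcal/mol; both barriers are in electronic energy in the gas phase. Then, from B3LYP-D3(BJ)/def2-SVP to B3LYP/6-31G(d)//B3LYP-D3(BJ)/def2-SVP the barrier, counted from the separated molecules, rises by 7.2 kcal/mol; both barriers are in electronic energy in the gas phase.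

Last, I bring in the continuum media. I start with toluene: going from the gas phase to a conductor-like polarizable continuum model of toluene at B3LYP-D3(BJ)/def2-SVP, in electronic energy, raises the barrier, counted from the separated molecules, by 1.2 kcal/mol. Its second model gives this: going from the gas phase to the SMD (solvation model based on density) continuum model of toluene at B3LYP-D3(BJ)/def2-SVP, in electronic energy, raises the barrier, counted from the separated molecules, by 2.1 kcal/mol. I move on to acetonitrile: going from the gas phase to a conductor-like polarizable continuum model of acetonitrile at B3LYP-D3(BJ)/def2-SVP, in electronic energy, raises the barrier, counted from the separated molecules, by 2.3 kcal/mol. Its second model gives this: going from the gas phase to the SMD (solvation model based on density) continuum model of acetonitrile at B3LYP-D3(BJ)/def2-SVP, in electronic energy, raises the barrier, counted from the separated molecules, by 2.4 kcal/mol.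

Now the end of the step.

The step has a reaction energy of -42.9 kcal/mol at ωB97M-V/def2-TZVP//B3LYP-D3(BJ)/def2-SVP in the gas phase, in electronic energy, between the minima at the two ends of the path.

I note a reaction energy of -33.5 kcal/mol at B3LYP-D3(BJ)/def2-SVP in the gas phase, in electronic energy, between the minima at the two ends of the path.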